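`CCOC(=O)/[CH:4]=[CH:3]/[O:7][CH2:2][C:5]#[CH:9]>>CCOC(=O)[C@H:4]([CH:9]=[C:5]=[CH2:2])[CH:3]=[O:7]`

`CC(C)(C)O/[CH:4]=[CH:3]/[O:7][CH2:2][C:5]#[CH:9]>>CC(C)(C)O[C@H:4]([CH:9]=[C:5]=[CH2:2])[CH:3]=[O:7]`

Taken from left to right as drawn, the one reaction is a propargyl Claisen-type [3,3]-sigmatropic rearrangement to an allene and so is the other.

The single change between the two structures is the group on C4: the ethoxycarbonyl member carries an ethyl ester there, bound through its carbonyl carbon, and the tert-butoxy member carries a tert-butoxy group, bound through its oxygen. On the left-hand side of each reaction stands one open-chain molecule, a propargyl vinyl ether: C4 and C3 are joined by a double bond, O7 links C3 to the methylene carbon C2, and C2 carries the alkyne C5 and C9, with C9 as its terminal carbon. On the right-hand side stands one molecule again, an aldehyde with a terminal allene: C3 and O7 make up the aldehyde group, C9, C5 and C2 make up the allene, and both units are attached to C4, which holds one hydrogen and the changed group. The same bonds change in both members. The right-hand side has the new bond C4-C9, and O7-C2 is gone. C3-O7 and C2-C5 each rise to a double bond, C4-C3 drops to a single bond, and the triple bond C5-C9 drops to a double bond. On both sides the changed group stands on C4 itself, an atom whose bonds change.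

Either member's reaction energy is a difference between the reactant and the product, each at its lowest located minimum: right-hand side less left-hand side; lower means further towards the negative; at 1.0 kcal/mol or less apart, two reaction energies are too close to call; what is compared throughout is the electronic reaction energy in the gas phase; the same structures, those optimised at B3LYP-D3(BJ)/def2-SVP, are used at both levels.

Taken at B3LYP-D3(BJ)/def2-SVP, the reaction energy is -15.9 kcal/mol in the ethoxycarbonyl member's case and -24.0 kcal/mol in the tert-butoxy member's; the two differ by 8.1 kcal/mol, with the tert-butoxy member the lower.

At ωB97M-V/def2-TZVP the ethoxycarbonyl member shows a reaction energy of -15.7 kcal/mol, the tert-butoxy member one of -23.2 kcal/mol; the two differ by 7.5 kcal/mol, with the tert-butoxy member the lower.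

The difference, the tert-butoxy member's reaction energy less the ethoxycarbonyl member's, is itself a reaction energy: that of a formal exchange, the tert-butoxy member's reaction run forwards and the ethoxycarbonyl member's run backwards.

The step from B3LYP-D3(BJ)/def2-SVP to ωB97M-V/def2-TZVP changes the reaction energy of the ethoxycarbonyl member by +0.2 kcal/mol and that of the tert-butoxy member by +0.8 kcal/mol; the difference reads -8.1 kcal/mol at B3LYP-D3(BJ)/def2-SVP and -7.5 kcal/mol at ωB97M-V/def2-TZVP and so changes by 0.6 kcal/mol.

From 54 reactions of this class 79 pairs were formed and counted: the median sizes are 0.8 kcal/mol for the shift of a reaction energy and 0.7 kcal/mol for the change of a difference; in eight pairs out of ten the change stays at 1.4 kcal/mol or less; for the 69 pairs that can be ranked at B3LYP-D3(BJ)/def2-SVP, the ranking at ωB97M-V/def2-TZVP is the same in 65, reversed in none and too close to call in 4; this pair is part of that count.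

On a further pair from this class, no correction is applied: the difference at B3LYP-D3(BJ)/def2-SVP is taken over at ωB97M-V/def2-TZVP, and eight times out of ten that misses by 1.4 kcal/mol or less; of the 69 ranked pairs the ranking survives in 65; single reaction energies are shifted more, but less than twice as much: 0.8 kcal/mol against 0.7 kcal/mol in the median; agreement between the two settings is counted; the accuracy of either level is a separate matter.

For this pair the rule is off by 0.6 kcal/mol, a miss within the 1.4 kcal/mol that covers eight pairs in ten; at B3LYP-D3(BJ)/def2-SVP as at ωB97M-V/def2-TZVP, the lower reaction energy belongs to the tert-butoxy member.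

How often such an estimate holds was counted on some computed cases of the class; for further cases it may hold less often.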